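`C[C:5]#[N+:9][O-:7].COC[C:4]#[CH:8]>>COC[c:4]1[c:5](C)[n:9][o:7][cH:8]1`

`FC(F)(F)[C:5]#[N+:9][O-:7].COC[C:4]#[CH:8]>>COC[c:4]1[c:5](C(F)(F)F)[n:9][o:7][cH:8]1`

The pair shown is made of two reactions of a single class: from left to right as drawn, a 1,3-dipolar cycloaddition of a nitrile oxide to an alkyne each time.

Both reactions start from the same alkyne, with a methoxymethyl group on C4 and a hydrogen on C8, and both end in an isoxazole. On the left-hand side, the methyl member pairs this alkyne with a nitrile oxide carrying a methyl group, and the trifluoromethyl member pairs it with a nitrile oxide carrying a trifluoromethyl group. Each nitrile oxide is the chain C5, N9, O7, with a triple bond C5-N9, a formal plus charge on N9 and a formal minus charge on O7. The right-hand side of each reaction is a single molecule with a ring of five atoms: C4, C5, N9, O7 and C8. Two bonds are new there: C5-C4 and O7-C8. The triple bonds C5-N9 and C4-C8 are gone, and each of these atom pairs is now joined by a ring bond. The formal charges are gone as well. The group on the nitrile oxide is the one change between the members. It sits directly on C5, an atom whose bonds change: on the left-hand side C5 is the end carbon of the chain, and on the right-hand side it is the ring carbon between C4 and N9.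

Lower means more negative or less positive, and a lower member is named only where the two differ by more than 1.0 kcal/mol; structures are not part of the comparison: reactants and products are the gas-phase ones in both media; neither the kind of energy nor the level changes: each number is an electronic reaction energy at B3LYP-D3(BJ)/def2-SVP; either member's reaction energy is a difference between the separate, relaxed molecules of the two sides: right-hand side less left-hand side.

The methyl member's reaction energy in the gas phase amounts to -82.2 kcal/mol, the trifluoromethyl member's to -87.9 kcal/mol; the two differ by 5.7 kcal/mol, with the trifluoromethyl member the lower.

Taken in a conductor-like polarizable continuum model of toluene, the reaction energy is -80.7 kcal/mol in the methyl member's case and -87.3 kcal/mol in the trifluoromethyl member's; the trifluoromethyl member's reaction energy is the lower of the two, by 6.6 kcal/mol.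

The difference, the trifluoromethyl member's reaction energy less the methyl member's, is what a formal exchange would cost or give: the trifluoromethyl member's reaction forwards together with the methyl member's backwards.

On going from the gas phase to the conductor-like model of toluene the reaction energy of the methyl member shifts by +1.5 kcal/mol, the one of the trifluoromethyl member by +0.6 kcal/mol: the difference goes from -5.7 kcal/mol to -6.6 kcal/mol, a change of 0.9 kcal/mol.

The count for this class covers 101 pairs built from 82 reactions: signs aside, the median is 1.2 kcal/mol for a reaction energy's shift and 0.2 kcal/mol for a difference's change, and 0.5 kcal/mol bounds the change in eight pairs out of ten; ranking is possible in the gas phase for 61 pairs: in the conductor-like model of toluene the ranking comes out the same in 58, opposite in none, too close to call in 3; that count includes this pair.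

Looking ahead to the next pair of this class, the difference in the conductor-like model of toluene can be put equal to the one in the gas phase, a rule that is off by 0.5 kcal/mol or less eight times out of ten; the lower member stays the lower in 58 of 61 pairs that can be ranked; the 0.2 kcal/mol of a difference compares with 1.2 kcal/mol for a reaction energy on its own: at least double; the counts compare one setting with the other and give no verdict on the continuum model.

Carried over unchanged, this pair's difference would be off by 0.9 kcal/mol, outside the 0.5 kcal/mol allowed; and the trifluoromethyl member keeps the lower reaction energy from the gas phase to the conductor-like model of toluene.

How often such an estimate holds was counted on some computed cases of the class; for further cases it may hold less often.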